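For the step `c1(-c2ccccc2)[c:5]c(n(-c2ccc(cn2)N)n1)OC[CH:1]=[CH2:6]>>c1cccc(c1)-c1[c:5]2c(n(n1)-c1ccc(cn1)N)OC[CH:1][CH2:6]2`, which bond forms, how long are the changing bonds at the saddle point, and how large is the barrier?

C5 is a ring carbon that bears no substituent. One of its neighbours in that ring carries the phenyl group, and the other carries the oxygen that holds the allyl group. The ring carbon with that oxygen is bonded to a nitrogen, and this nitrogen carries a pyridine ring with an amino group. Along the allyl group, the oxygen is bonded to a methylene, the methylene to C1, and C1 by a double bond to the terminal C6. Comparing the two drawn structures, C6-C5 is the new bond, and C6-C1 drops to a single bond. In the product, C1 has one hydrogen and two carbon neighbours, so it is the carbon with the open valence. The change drawn is an attack of an aryl radical on an allyl group that makes a six-membered ring.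

How long is the double bond before the ring closes? The reactant has C6-C1 at 1.32 Å at the path's reactant end. How far apart are C6 and C5 in the transition structure, and what has become of C6-C1 there? The optimised structure has C6-C5 measuring 2.38 Å at the saddle, with a C6-C1 distance of 1.34 Å in the transition structure. The closed ring has C6-C5 of length 1.50 Å at the path's end and C6-C1 at 1.49 Å at the path's product end.

What remains is the energy of the step. Here, barriers count from the reactant-side minimum, as gas-phase electronic energy. The neural network potential OrbMol v2 provided both energies and geometries. Closing the ring costs a 3.7 kcal/mol barrier. The balance of the step is a -44.9 kcal/mol reaction energy, from start to end of the path. One initial conformer stands behind the barrier. The potential approximates ωB97M-V with def2-TZVPD.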